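The reaction as drawn, `COC/[N:3]=[CH:7]/[N-:9][N+:6]#[C:5]C>>COC[n:3]1[c:5](C)[n:6][n:9][cH:7]1`, has one bond to make, C5-N3, and none to break outright. The step drawn here, read from left to right, is a ring closure of an N-imidoyl nitrile imine to a 4H-1,2,4-triazole. The starting molecule is an open chain. N3 carries a methoxymethyl group and a double bond to C7, and C7 carries one hydrogen. C7 is joined by a single bond to N9, which holds the negative charge, and N9 is joined to N6, which holds the positive charge. N6 has a triple bond to C5, and C5 carries a methyl group. C5-N3 closes the chain. C7-N3 drops to a single bond, N9-C7 rises to a double bond, and C5-N6 goes from triple to double. The product is a neutral five-membered ring, with the methyl group on C5 next to the methoxymethyl group on N3. Counted from the reactant at its lowest located minimum: electronic energies, gas phase, geometries from B3LYP-D3(BJ)/def2-SVP throughout. This step's barrier reads 8.0 kcal/mol at B3LYP/def2-SVP and 6.4 kcal/mol at B3LYP-D3(BJ)/def2-SVP, a move by -1.6 kcal/mol. The class's own record, 33 steps computed alike: a median move of -1.4 kcal/mol, eight of ten from -1.7 kcal/mol to -1.2 kcal/mol: this step lies inside that span. Add the class's median to a barrier at B3LYP/def2-SVP: in eight of ten or more of these steps the sum lay within 0.3 kcal/mol of the barrier at B3LYP-D3(BJ)/def2-SVP; on a next step of the class allow for as much. If nothing is added, this step's barrier at B3LYP/def2-SVP is 1.6 kcal/mol off the one at B3LYP-D3(BJ)/def2-SVP; with the median added the sum reads 6.6 kcal/mol and misses by 0.2 kcal/mol: within the allowance. This step is itself among the 33 steps counted.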